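In `c1ccc(O[C:6]([CH:3]=[C:1]=[O:9])=[O:7])cc1.COC[CH:10]=[O:4]>>COC[C@@H:10]1[O:7][C:6](Oc2ccccc2)=[CH:3][C:1](=[O:9])[O:4]1`, two bonds have to be made, O7-C10 and C1-O4, and nothing is broken outright: every other change is one of bond order between atoms that stay joined. As drawn, from left to right, this step is a [4+2] cycloaddition of an alpha-oxoketene with a carbonyl compound to a 1,3-dioxin-4-one. The ketene has O9, C1 and C3 in a row, with C1 as the middle carbon, double-bonded to both O9 and C3. C3 bears one hydrogen and is joined to C6, the carbon of a phenyl ester group. C6 holds O7 as its carbonyl oxygen and also carries the phenoxy oxygen. The other molecule is methoxyacetaldehyde: C10 is the aldehyde carbon, double-bonded to O4, and it bears one hydrogen and a methoxymethyl group. O7-C10 forms at one end of the new ring, and C1-O4 forms at the other. C10-O4 drops to a single bond, and so does O7-C6. C3-C1 drops to a single bond as well, while C6-C3 rises to a double bond. O9 is drawn doubly bound to C1 on both sides of the arrow. The product has a new ring of six atoms: C10, O7, C6, C3, C1 and O4. C10 now bears its hydrogen, the methoxymethyl group and both ring oxygens, and it is drawn with one defined configuration. C6 carries the phenoxy group and O7, C3 carries its hydrogen, and C1 is now a ring carbonyl carbon holding O9 and O4. Electronic energies in the gas phase, barriers from the complex of the two partners; both levels on geometries from B3LYP-D3(BJ)/def2-SVP. The two molecules first bind to a complex that lies 8.2 kcal/mol below them at M06-2X/def2-TZVP; from the separated molecules the saddle point stands at 4.5 kcal/mol: the barriers here count from the complex, where the climb starts. The barrier of this step: 12.7 kcal/mol at M06-2X/def2-TZVP; 11.4 kcal/mol at ωB97M-V/def2-TZVP; the move, -1.3 kcal/mol. Eight of ten of the 248 steps of its class computed alike show a move between -1.5 kcal/mol and -0.7 kcal/mol, with a median of -1.1 kcal/mol: this step lies inside that span. What to allow for on a next step of this class computed alike: 0.4 kcal/mol around the barrier at M06-2X/def2-TZVP with the class's median added, as in eight of ten or more of these steps. This step's own sum, 11.6 kcal/mol, misses its barrier at ωB97M-V/def2-TZVP by 0.2 kcal/mol: within the allowance; taken as it is, the barrier at M06-2X/def2-TZVP misses that at ωB97M-V/def2-TZVP by 1.3 kcal/mol; this step is one of the 248 steps counted.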